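`COC(=O)c1ccc(-[c:4]2[n:8][s:6][c:9](=O)[o:5]2)cc1`

Study notes on this one, starting with what hangs on the reacting atoms. C4 carries a benzene ring with a methyl ester group at its para position, and C9 carries a carbonyl oxygen outside the ring, while N8, S6 and O5 are bare ring atoms. Reaction as drawn: `COC(=O)c1ccc(-[c:4]2[n:8][s:6][c:9](=O)[o:5]2)cc1>>COC(=O)c1ccc([C:4]#[N+:8][S-:6])cc1.O=[C:9]=[O:5]`. The step drawn here, read from left to right, is a loss of carbon dioxide from a 1,3,4-oxathiazol-2-one to a nitrile sulfide.

The reactant holds a five-membered heterocycle attached to its benzene ring. Going round that ring by labels: C4 is bonded to N8, N8 to S6, S6 to C9, C9 to O5, and O5 back to C4. C4 therefore stands between N8 and O5, C9 stands between S6 and O5, and O5 bridges the two ring carbons. The ester group carries no labelled atom, and it stays as drawn on both sides of the arrow, as does the benzene ring linking it to C4.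

Two bonds break: C4-O5 breaks and S6-C9 breaks. These two cuts split the ring into a two-atom fragment, C9 and O5, and a three-atom fragment, C4, N8 and S6. In the first fragment, C9-O5 rises to a double bond, so C9 now bears two doubly bonded oxygens as carbon dioxide. In the second, C4-N8 is drawn as a triple bond in a new open chain: C4 bears the benzene ring, N8 bears a formal positive charge, and S6 is the chain end with a formal negative charge.

The geometries come from B3LYP-D3(BJ)/def2-SVP; the barriers, electronic energies in the gas phase, count from the reactant at its lowest located minimum. 41.0 kcal/mol at M06-2X/def2-TZVP, 42.1 kcal/mol at ωB97M-V/def2-TZVP: this step's barrier moves by +1.1 kcal/mol between the two. The 170 steps of its class computed alike show +1.1 kcal/mol in the median for that change, eight of ten between +0.7 kcal/mol and +1.2 kcal/mol: this step lies inside that span. In eight of ten or more of these steps the class's median, added to the barrier at M06-2X/def2-TZVP, gave the barrier at ωB97M-V/def2-TZVP to within 0.4 kcal/mol: on a next step of the class computed alike allow for that much. On this step itself 41.0 kcal/mol with the median added gives 42.1 kcal/mol, 0.0 kcal/mol from the 42.1 kcal/mol at ωB97M-V/def2-TZVP: within that allowance; with nothing added the two barriers lie 1.1 kcal/mol apart; this step is itself among the 170 steps counted.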